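In `[CH:2]#[N+:8][NH-:6].C[C:4](CC#N)=[CH2:3]>>C[C@@:4]1(CC#N)[CH:2]=[N:8][NH:6][CH2:3]1`, C2 carries one hydrogen and a triple bond to N8. N8 bears a formal positive charge and is joined to N6, which bears one hydrogen and a formal negative charge. In the other molecule, C3 is a methylene end with a double bond to C4, and C4 bears a methyl group and a methylene group that carries the cyano group. The new bonds are C2-C4 and N6-C3, and they close a five-membered ring of C4, C2, N8, N6 and C3 in the product. C4-C3 drops to a single bond, and C2-N8 is drawn as a double bond in the product. The step drawn here, read from left to right, is a 1,3-dipolar cycloaddition of a nitrile imine to an alkene.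

The saddle point and the minima on both sides were optimised at B3LYP-D3(BJ)/def2-SVP in gas phase, and at that saddle point the reacting atoms form a ring of five atoms. Every other level here is a single point on those geometries. How high does the saddle point lie above the separated molecules, and what energy separates the two sides of the step? How far do these numbers differ from level to level?

Here the level is B3LYP-D3(BJ)/def2-SVP in the gas phase, energies are told in electronic energy and a barrier is measured from the separated molecules, save where something else is named. On that footing the step has a barrier of 5.7 kcal/mol above the separated molecules, in electronic energy at B3LYP-D3(BJ)/def2-SVP in the gas phase. It comes with a reaction energy that comes to -61.8 kcal/mol between the separate, relaxed molecules of the two sides, in electronic energy at B3LYP-D3(BJ)/def2-SVP in the gas phase.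

The first of the single points returns a barrier of 6.2 kcal/mol above the separated molecules, in electronic energy at M06-2X/6-31G(d)//B3LYP-D3(BJ)/def2-SVP in the gas phase. The same structures yield a reaction energy that comes to -71.4 kcal/mol between the separate, relaxed molecules of the two sides, in electronic energy at M06-2X/6-31G(d)//B3LYP-D3(BJ)/def2-SVP in the gas phase. Going from B3LYP-D3(BJ)/def2-SVP to M06-2X/6-31G(d)//B3LYP-D3(BJ)/def2-SVP, in electronic energy in the gas phase, moves the barrier, counted from the separated molecules, by 0.5 kcal/mol: the two values count as about the same.

The next level differs from that one in its basis set. Here the step has a barrier of 10.2 kcal/mol above the separated molecules, in electronic energy at M06-2X/def2-TZVP//B3LYP-D3(BJ)/def2-SVP in the gas phase. For the two sides the calculation gives a reaction energy that comes to -63.9 kcal/mol between the separate, relaxed molecules of the two sides, in electronic energy at M06-2X/def2-TZVP//B3LYP-D3(BJ)/def2-SVP in the gas phase. Going from B3LYP-D3(BJ)/def2-SVP to M06-2X/def2-TZVP//B3LYP-D3(BJ)/def2-SVP, in electronic energy in the gas phase, raises the barrier, counted from the separated molecules, by 4.5 kcal/mol.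

Two other functionals remain, each with the basis set of the geometry's own level. The first of them returns a barrier of 5.0 kcal/mol above the separated molecules, in electronic energy at PBE0-D3(BJ)/def2-SVP//B3LYP-D3(BJ)/def2-SVP in the gas phase. Its energy for the whole step is a reaction energy that comes to -71.0 kcal/mol between the separate, relaxed molecules of the two sides, in electronic energy at PBE0-D3(BJ)/def2-SVP//B3LYP-D3(BJ)/def2-SVP in the gas phase. Going from B3LYP-D3(BJ)/def2-SVP to PBE0-D3(BJ)/def2-SVP//B3LYP-D3(BJ)/def2-SVP, in electronic energy in the gas phase, moves the barrier, counted from the separated molecules, by 0.7 kcal/mol: the two values count as about the same.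

The last single point yields a barrier of 8.4 kcal/mol above the separated molecules, in electronic energy at ωB97X-D/def2-SVP//B3LYP-D3(BJ)/def2-SVP in the gas phase. The step then carries a reaction energy that comes to -70.6 kcal/mol between the separate, relaxed molecules of the two sides, in electronic energy at ωB97X-D/def2-SVP//B3LYP-D3(BJ)/def2-SVP in the gas phase. Going from B3LYP-D3(BJ)/def2-SVP to ωB97X-D/def2-SVP//B3LYP-D3(BJ)/def2-SVP, in electronic energy in the gas phase, raises the barrier, counted from the separated molecules, by 2.7 kcal/mol.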